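How close can somebody get to this transition state with nothing but the drawn structures in hand?

Let us start with what the forecaster could see and what it could not. It had the structures, the list of bonds that change, the level of theory and the medium. It had no number from any calculation: no energy, no length, no charge. Put yourself in that seat and look at the reaction: `Br[c:7]1o[cH:1][cH:5][cH:6]1.COC(OC)[CH:9]=[O:2]>>COC(OC)[C@@H:9]1[C@:7]2(Br)O[C@@H:1]([CH:5]=[CH:6]2)[O:2]1`. As drawn, from left to right, this step is a hetero-Diels-Alder reaction of a diene with a heterodienophile. Here partner A is `Br[c:7]1[cH:6][cH:5][cH:1]o1`, which bears C1, C5, C6 and C7, and partner B is `COC([CH:9]=[O:2])OC`, which bears O2 and C9.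

Read the labels slowly. Partner A is a five-membered ring of four carbons and one oxygen, with bromine on C7. The ring oxygen stands between C7 and C1. Partner B has a carbonyl group, C9 double-bonded to O2, and C9 also bears a carbon with two methoxy groups. Two bonds form, C7-C9 and C1-O2. C7 and C1 are the two ring carbons next to the ring oxygen, so the new bonds span the ring from side to side, and that oxygen ends up as a bridge in the product. C7-C6 and C5-C1, drawn double in the ring, each drop to a single bond. C6-C5 rises to a double bond, and C9-O2 drops to a single bond.

What did the forecaster make of this? The forecaster reasoned that the furan ring would give up its special stabilisation along the way. It expected that loss to weigh heavily on the barrier. The forecaster reasoned that C7-C9 would join a nucleophilic ring carbon to an electrophilic carbonyl carbon, and that this bond would be the tighter of the two. It expected C1-O2 to stay long, because the carbonyl oxygen would be a poor donor toward a carbon still held in the intact ring. The forecaster concluded that the transition state would be late because the step would be close to thermoneutral and the ring would lose its stabilisation.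

Now to the calculation, and its ground rules first: the setting, unless another is named: electronic energy, ωB97M-V/def2-TZVP//B3LYP-D3(BJ)/def2-SVP, the gas phase, with a barrier measured from the separated molecules. The finished bonds give us a yardstick, with C7-C9 measuring 1.58 Å at the product end of the path and C1-O2 measuring 1.44 Å.

Turn back to the saddle point itself. At the transition state the reacting atoms form a ring of six atoms, and the path is the exo one. Along the path the bonds change in one stage, and the saddle point carries a single imaginary frequency of 524i cm-1. Take the carbon-carbon bond: the optimised structure has C7-C9 measuring 1.94 Å at the transition state. The forecast of 2.02 Å for C7-C9 turned out 0.08 Å too long, which counts as a hit. For the carbon-oxygen bond, the same structure has C1-O2 measuring 1.98 Å. The forecast of 2.35 Å for C1-O2 turned out 0.37 Å too long.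

How high is the climb to that geometry? The calculation offers a 20.1 kcal/mol barrier at B3LYP-D3(BJ)/def2-SVP in the gas phase, in electronic energy, above the separated molecules. In the home setting the figure is a 21.9 kcal/mol barrier at ωB97M-V/def2-TZVP//B3LYP-D3(BJ)/def2-SVP in the gas phase, in electronic energy, above the separated molecules. The blind forecast of 33.0 kcal/mol for the barrier in electronic energy above the separated molecules at ωB97M-V/def2-TZVP//B3LYP-D3(BJ)/def2-SVP in the gas phase turned out 11.1 kcal/mol too high.

What goes into that climb? Reshaping each partner into its saddle-point form has a price: the electronic distortion energy of partner B at B3LYP-D3(BJ)/def2-SVP in the gas phase, 18.1 kcal/mol, is smaller than that of partner A, 28.5 kcal/mol. Set against that price is an electronic interaction energy of -26.4 kcal/mol between the two distorted partners at the transition state at B3LYP-D3(BJ)/def2-SVP in the gas phase.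

Next, the frontier orbitals of the separate partners. The gap from the HOMO of partner A to the LUMO of partner B at B3LYP-D3(BJ)/def2-SVP, 5.1 eV, is smaller than the gap from the HOMO of partner B to the LUMO of partner A at B3LYP-D3(BJ)/def2-SVP, 6.8 eV. Behind that gap stand the HOMO of partner A at -6.3 eV at B3LYP-D3(BJ)/def2-SVP and the LUMO of partner B at -1.2 eV at B3LYP-D3(BJ)/def2-SVP.

Before we look at electrons and bonds in the saddle point, one definition: the charges are IAO charges and the bond orders are of Wiberg's kind, in the IAO basis, at B3LYP-D3(BJ)/def2-SVP. In the computed structure, partner A has given up 0.27 e of charge at the transition state, and partner B has taken up 0.27 e of charge at the transition state.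

Now look at the bonds themselves. The bond order of C1-O2 at the transition state, 0.38, is smaller than that of C7-C9, 0.54. Around the ring the calculation has a C6-C5 bond order of 1.62 at the transition state, a C7-C6 bond order of 1.19 and a C5-C1 bond order of 1.23. The carbonyl bond stands at a C9-O2 bond order of 1.37.

How far has the whole event come at this point? C7-C9 has made 58% of its change in bond order, and C1-O2 has made 41% of its change in bond order. C7-C9 makes up 60% of the stretching of the two forming bonds in the imaginary mode, and C1-O2 makes up 40% of the stretching of the two forming bonds in the imaginary mode. The pair of forming bonds has a synchronicity of 0.83 at the transition state. The two forming bonds have made 50% of their change in bond order on average at the transition state. The blind forecast that the transition state would be late does not hold: the saddle point is central.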